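Student: What difference does the kind of calculation make to the barrier of this step, and what should I allow for on a next step like it?

Tutor: Look at the drawing: `N[CH:9]=[O:3].C[CH:2](O)[OH:4]>>N[CH2:9][OH:3].C[C:2](O)=[O:4]`. On the left, C9 bears an amino group, one hydrogen and a double bond to O3, while C2 bears a methyl group, a hydroxyl group, H2 and O4, and O4 bears H4. The steps classed with this one are steps that start from two molecules, taken from a public data set and computed anew; they share one pattern of bonds with it: a carbon-hydrogen bond forms, a hydrogen-oxygen bond forms, a carbon-hydrogen bond breaks, a hydrogen-oxygen bond breaks, a carbon-oxygen single bond becomes a double bond and a carbon-oxygen double bond becomes a single bond. In the steps of one class the same bonds change and the same ones share an atom; the members have at most 9 non-hydrogen atoms.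

The molecule that holds C9 is formamide, and the one that holds C2 is ethane-1,1-diol. Two hydrogens change partner in this step. H2 passes from carbon to carbon: H2-C2 breaks and C9-H2 forms. H4 passes from oxygen to oxygen: H4-O4 breaks and O3-H4 forms. C2-O4 rises to a double bond, and C9-O3 drops to a single bond. At the saddle point the reacting atoms form a ring of six atoms. In the products, C9 now bears a new hydroxyl group, which makes aminomethanol, and C2 now bears a carbonyl oxygen beside its hydroxyl group, which makes acetic acid.

Gas phase, electronic energies, barriers from the separated molecules; the geometries come from B3LYP-D3(BJ)/def2-SVP. The barrier of this step: 29.0 kcal/mol at B3LYP/def2-SVP; 24.9 kcal/mol at B3LYP-D3(BJ)/def2-SVP; the move, -4.1 kcal/mol. Over 30 steps of the class, computed alike, that change has a median of -4.2 kcal/mol; its middle eight tenths run from -5.1 kcal/mol to -3.3 kcal/mol: this step lies inside that span. What to allow for on a next step of this class computed alike: 0.9 kcal/mol around the barrier at B3LYP/def2-SVP with the class's median added, as in eight of ten or more of these steps. 4.1 kcal/mol is this step's miss with nothing added, 0.1 kcal/mol its miss with the median added (29.0 kcal/mol gives 24.8 kcal/mol, against 24.9 kcal/mol at B3LYP-D3(BJ)/def2-SVP); the second is within the allowance. The 30 steps counted include this step.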